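Student: Take `C[N:10]1[C:9](=[O:5])[C:6](=[O:2])[CH:3]=[C:1]1c1ccc(C=O)cc1>>C/[N:10]=[C:1](\c1ccc(C=O)cc1)[CH:3]=[C:6]=[O:2].[C-:9]#[O+:5]`: how far along its path does the saddle point of this step lie, and where does that place it among the steps of its class?

Tutor: Let us start with what the drawing gives us, atom by atom, and keep the energies for the end. On the left stands `C[N:10]1[C:9](=[O:5])[C:6](=[O:2])[CH:3]=[C:1]1c1ccc(C=O)cc1`. It is a five-membered ring of one nitrogen and four carbons. Now the groups. N10 carries a methyl group and is bonded in the ring to C9 and to C1. C9 bears O5 as a carbonyl oxygen, and with N10 beside it this carbon is an amide carbonyl. Its neighbour C6 bears O2, a second carbonyl group, and C9-C6 joins the two carbonyl carbons directly. C3 carries one hydrogen and is joined to C1 by a double bond. C1 carries a para-formylphenyl group, and N10 and this aryl ring thus sit on the same carbon. The aldehyde group of that ring is drawn alike on both sides of the arrow, and none of its atoms is among the reacting atoms. On the right stand two molecules, `C/N=C(/C=C=O)c1ccc(C=O)cc1` and `[C-]#[O+]`.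

The step drawn here, read from left to right, is a loss of carbon monoxide from a pyrrole-2,3-dione to an imidoylketene.

Now follow the atoms across the arrow. Two bonds break, N10-C9 and C9-C6, and both of them belong to C9. No new bond joins atoms that were apart on the left. The ring opens, and C9 leaves with O5 still attached. C9-O5 rises to a triple bond. On the nitrogen side, N10-C1 rises to a double bond. Next along the chain, C3-C1 drops to a single bond. Then C6-C3 rises to a double bond. C6-O2 is drawn as a double bond on both sides of the arrow. The open chain of the larger product therefore runs through N10, C1, C3, C6 and O2, with the methyl group still on N10, the aryl ring still on C1 and the hydrogen still on C3.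

At B3LYP-D3(BJ)/def2-SVP in the gas phase: electronic energies, counted from the minimum at the reactant end of the path; a bond's progress is the share made of its change in Wiberg bond order between the path's two ends. This step's barrier is 45.0 kcal/mol and its reaction energy +37.5 kcal/mol. At the saddle point N10-C9 measures 2.09 Å (bond order 0.32) and C9-C6 measures 2.28 Å (bond order 0.24). On the mean the two breaking bonds have come 73% of their way at the saddle point; the 49 steps of its class computed alike show a median of 75%, eight of ten between 71% and 78%: this step lies inside that span. Halved at the median of their reaction energies, +39.7 kcal/mol, these steps show a median of 73% at the saddle points of the less uphill half and of 75% in the other half: in this class the bonds have come less far at the saddle points of the less uphill steps; this step is of the less uphill half. Beside two other classes computed alike, from the most downhill on, each with its median reaction energy and the median of how far the bonds have come at its saddle points: 196 steps of the kind a retro-Diels-Alder loss of dinitrogen from the bicyclic adduct of an azine and an alkene: -35.2 kcal/mol, 39%; 657 steps of the kind a 1,3-dipolar cycloaddition of a diazo compound to an alkene: -23.3 kcal/mol, 34%; this step's own class, 49 steps: +39.7 kcal/mol, 75%. A next step of this step's class has 4 points to allow for around the class's median: eight of ten or more of its steps keep within that; less far the less uphill that next step is. This step's reaction energy is better taken from ωB97M-V/def2-TZVP, which on the same geometries gives +28.3 kcal/mol. At ωB97M-V/def2-TZVP the median reaction energy for this step's class would be about +31 kcal/mol in place of +39.7 kcal/mol. At ωB97M-V/def2-TZVP the median reaction energy for the 1,3-dipolar cycloaddition of a diazo compound to an alkene would be about -31 kcal/mol in place of -23.3 kcal/mol.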